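How do I read the step `C[C@@H:5]1[CH:7]=[C:9](C(F)(F)F)[CH2:4][C:1](=O)[O:8]1>>C/[CH:5]=[CH:7]/[C:9](C(F)(F)F)=[CH2:4].O=[C:1]=[O:8]`: which bonds change in it, and how far along its path does the saddle point lie?

Two bonds have to be broken, C4-C1 and C5-O8, and every other change is a change of order between atoms already bonded. As drawn, from left to right, this step is a retro-hetero-Diels-Alder loss of carbon dioxide from a 3,6-dihydro-2-pyranone to a diene.

Let us walk round the reactant. It is a six-membered ring of five carbons and one oxygen, and going round it we meet C1, C4, C9, C7, C5 and O8, with O8 closing back onto C1. C1 is the carbonyl carbon of a cyclic ester: it holds a doubly bonded oxygen and has single bonds to the ring oxygen O8 and to the methylene carbon C4. C4 carries two hydrogens and links C1 to C9. C9 is an alkene carbon, double-bonded to C7, and it bears the trifluoromethyl group. C7 carries one hydrogen and links to C5. C5 is the stereocentre of the ring: it holds one hydrogen, a methyl group and O8.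

Now take the ring apart. Cutting C4-C1 and C5-O8 divides it into two parts: a three-atom fragment made of C1, O8 and the carbonyl oxygen, and a four-carbon chain running C4, C9, C7, C5. In the three-atom fragment, O8-C1 rises to a double bond, and C1 ends with two double bonds to oxygen in carbon dioxide. In the chain, C4-C9 rises to a double bond, C7-C5 rises to a double bond, and C9-C7 drops to a single bond.

The groups stay where they were. C4 ends as a terminal methylene. The trifluoromethyl group remains on C9, the atom shared by C4-C9 and C9-C7. The methyl group remains on C5, one end of a breaking bond, and C5 is a stereocentre no longer. The product is drawn with the methyl group and C9 trans across the C7-C5 double bond. All six ring atoms of the reactant are reacting atoms in this step.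

Energies are electronic, at B3LYP-D3(BJ)/def2-SVP in the gas phase, counted from the minimum at the reactant end of the path; how far a bond has come means the share made of its change in Wiberg bond order between the path's two ends. The barrier comes to 38.8 kcal/mol, the reaction energy to +0.6 kcal/mol. The saddle point has C4-C1 at 1.77 Å (bond order 0.60) and C5-O8 at 2.21 Å (bond order 0.26). At the saddle point the two breaking bonds have come 55% of their way on the mean; its class, 409 steps computed alike, has a median of 53%, with eight of ten from 50% to 56%: this step lies at the upper edge of that span, within a point of its end. Halved at the median of their reaction energies, -0.4 kcal/mol, these steps show a median of 53% at the saddle points of the half with the lower reaction energies and of 54% in the other half: within a point of each other: in this class the two halves do not part; this step is of the half with the higher reaction energies. Its class beside two others computed alike, in the order of their median reaction energies; each gives that median and the median of how far the bonds have come at the saddle points: 67 steps of the kind a diimide reduction of an alkyne: -89.5 kcal/mol, 15%; 434 steps of the kind a 1,3-dipolar cycloaddition of an azide to an alkene: -21.0 kcal/mol, 35%; this step's own class, 409 steps: -0.4 kcal/mol, 53%. Of every 100 steps of this step's class 0 have the bond in C4-C1's place further along at the saddle point, 100 the one in C5-O8's place, and in 0 the two are level or no call can be made; in this step C5-O8 is the further along. On a next step of this step's class allow for 3 points to either side of the class's median: eight of ten or more of its steps lie within that.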